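Look at the board with me: one pair of molecules, two ways to join them. You start from `Fc1cccc([C:9]#[N+:7][O-:6])c1` and `CO[C:2]#[CH:3]`, and both paths begin with exactly this pair. The molecule with the fluorinated benzene ring carries a chain of three atoms: C9 attached to the ring, then N7, then O6, with a positive formal charge on N7 and a negative one on O6. The other molecule has a triple bond between C2, which carries the methoxy group, and C3, which carries a hydrogen.

What can this pair do? C9 and O6 are the two ends of the chain, and the triple bond offers two carbons, so there are two ways to match them. On the substituted carbon at carbon path, C9 bonds to C2 and O6 bonds to C3: `Fc1cccc([C:9]#[N+:7][O-:6])c1.CO[C:2]#[CH:3]>>CO[c:2]1[c:9](-c2cccc(F)c2)[n:7][o:6][cH:3]1`. On the substituted carbon at oxygen path, C9 bonds to C3 and O6 bonds to C2: `Fc1cccc([C:9]#[N+:7][O-:6])c1.CO[C:2]#[CH:3]>>CO[c:2]1[o:6][n:7][c:9](-c2cccc(F)c2)[cH:3]1`.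

Notice what the two paths share. Two bonds form on each, the same four atoms take part, and a ring of five atoms closes, holding O6, N7, C9, C2 and C3. What differs is the place of the methoxy group. You find it on the ring carbon next to C9 in `CO[c:2]1[cH:3][o:6][n:7][c:9]1-c1cccc(F)c1`, and on the ring carbon next to O6 in `COc1cc(-c2cccc(F)c2)no1`.

Two questions are open. Which path has the lower barrier? And what sets the two transition states apart?

You will need bond orders for this, and by bond order is meant the Wiberg bond order in the IAO basis, at B3LYP-D3(BJ)/def2-SVP. Take C9 meeting C2. At the saddle point the five reacting atoms form a ring, and the optimised structure has C9-C2 at 2.24 Å and O6-C3 at 2.32 Å at the transition state of the substituted carbon at carbon path. How far have those bonds come? The two forming bonds have made 20% of their change in bond order on average.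

Now take C9 meeting C3. The reacting atoms again form a ring of five, and here you find C9-C3 at 2.17 Å and O6-C2 at 2.70 Å at the transition state of the substituted carbon at oxygen path. And the progress on this path? The two forming bonds have made 17% of their change in bond order on average.

How high are these two saddle points? Let us fix the convention: here the level is ωB97M-V/def2-TZVP//B3LYP-D3(BJ)/def2-SVP in the gas phase, energies are told in electronic energy and a barrier is measured from the separated molecules, save where something else is named. Now put the two paths side by side in the calculation: going from the substituted carbon at carbon path to the substituted carbon at oxygen path lowers the barrier in electronic energy above the separated molecules at ωB97M-V/def2-TZVP//B3LYP-D3(BJ)/def2-SVP in the gas phase by 2.5 kcal/mol, from 15.8 kcal/mol to 13.3 kcal/mol. What is the verdict? The substituted carbon at oxygen path is favoured over the substituted carbon at carbon path, of the paths computed.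

Next, what about the transition states themselves? Where does each stand on its path? The transition state is early in both paths. Do the paths differ in how far the forming bonds have come? The mean share of their change in bond order that the two forming bonds have made at the transition state of the substituted carbon at carbon path, 20%, and that at the transition state of the substituted carbon at oxygen path, 17%, are about the same. And the balance between the two forming bonds? The synchronicity at the transition state of the substituted carbon at carbon path, 0.91, is larger than that at the transition state of the substituted carbon at oxygen path, 0.65.

What about the products at the far end? The reaction energy in electronic energy between the separate, relaxed molecules of the two sides at ωB97M-V/def2-TZVP//B3LYP-D3(BJ)/def2-SVP in the gas phase on the substituted carbon at oxygen path, -95.4 kcal/mol, is lower than that on the substituted carbon at carbon path, -87.9 kcal/mol.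

Finally, look at the barriers from the geometry calculations: the barrier in electronic energy above the separated molecules at B3LYP-D3(BJ)/def2-SVP in the gas phase on the substituted carbon at carbon path, 11.1 kcal/mol, is higher than that on the substituted carbon at oxygen path, 7.9 kcal/mol.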